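Which molecules stand on each side of the step `CN(C)C(=O)[CH2:1][C:6](C)(C)[N+:5](=[O:3])[O-:8]>>CN(C)C(=O)[CH:1]=[C:6](C)C.[N:5](=[O:3])[OH:8]`, and which bonds between its named atoms are new or gone?

C6 carries the nitro group, through N5, and two methyl groups; C1, its neighbour, carries the dimethylamide group, through the carbonyl carbon, and two hydrogens, of which H1 is the one that moves. The step drawn here, read from left to right, is a five-centre loss of nitrous acid from a nitroalkane.

The left side is one molecule, `CN(C)C(=O)[CH2:1][C:6](C)(C)[N+:5](=[O:3])[O-:8]`, an amide whose nitro group has N5 with a formal positive charge, a double bond to O3 and a single bond to the negatively charged O8. The right side is two molecules. One is `C[C:6](C)=[CH:1]C(=O)N(C)C`, in which C1 bears one hydrogen and the dimethylamide group, and C6 bears the two methyl groups. The other is `[O:3]=[N:5][OH:8]`, nitrous acid, in which N5 is uncharged, doubly bonded to O3 and singly bonded to O8. One bond is new on the product side, H1-O8, and two are gone, C1-H1 and C6-N5: H1 passes from C1 to O8, and N5 leaves C6 with both its oxygens. C1-C6, single on the left, rises to a double bond.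

The energies are electronic, in the gas phase; the two levels differ in how the energy is computed, not in the structures: the geometries are those of B3LYP-D3(BJ)/def2-SVP; reaction energies are differences between the separate, relaxed molecules of the two sides. This step's reaction energy reads 25.7 kcal/mol at B3LYP-D3(BJ)/def2-SVP and 19.0 kcal/mol at B3LYP-D3(BJ)/def2-TZVP, a shift of -6.7 kcal/mol. Over 94 counted steps of this class, the shift has its median at -6.4 kcal/mol; -7.4 kcal/mol to -5.5 kcal/mol holds eight of ten; this step, not one of those counted, lies inside that span. As to a further step of the class, the reaction energy at B3LYP-D3(BJ)/def2-TZVP is estimated as the one at B3LYP-D3(BJ)/def2-SVP less 6.4 kcal/mol, allowing 1.0 kcal/mol, that span's farthest reach from its median; it is the shift's spread that the margin measures: how near either level comes to the true value is another matter. On this step: 25.7 kcal/mol less 6.4 kcal/mol gives 19.3 kcal/mol; the calculation at B3LYP-D3(BJ)/def2-TZVP has 19.0 kcal/mol; the two values lie 0.3 kcal/mol apart, inside the margin; if the 6.4 kcal/mol is left out, the gap comes to 6.7 kcal/mol.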